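How high is the barrier when the ring systems of this molecule turn through each other's plane about the bond that joins them? The drawing answers the first part of the question by locating the motion: `[c:8]1(-[c:10]2[c:4]([CH3:6])c(c(Oc3nccc4c3cco4)c[cH:5]2)C)[n:2]2c(cn[c:9]1[CH3:7])nc[cH:3]2`. The moving part is the bond C8-C10, and start and end are drawn alike. C10 belongs to a benzene ring with methyl groups on C4 and on the next ring carbon, while C8 belongs to the six-membered ring of a fused system that also holds a five-membered ring. What happens here is the passage of two linked aromatic rings through one plane. Next to the axis, N2 belongs to a fused ring, C9 bears a methyl group, C5 bears a hydrogen and C4 bears a methyl group. In the flat form C9 lines up with C5, and N2 with C4. The passage with C9 facing C4 was not computed. The carbon opposite C10 on the benzene ring carries an ether oxygen, and that oxygen leads to a furopyridine, a fused pair of a five-membered and a six-membered ring. H3 sits on the carbon of the five-membered ring bonded to N2, H7 on the methyl group of C9, and H6 on the methyl group of C4. Energies and coordinates are those of a neural network potential, OrbMol v2.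

The forecaster, who saw the drawing and the motion, counted hindrance on each side of the bond and judged any gain from conjugation too weak to compete with those contacts, so the start was taken as almost perpendicular, a little off square because the two sides were unequal. The chosen passage was rated the easier of the two, because it avoided methyl against methyl. The methyl on C9 sliding past the hydrogen on C5 was treated as an ordinary contact, and the harder one was placed between the methyl on C4 and the carbon holding H3, softened because the five-membered ring splayed that hydrogen outward. The methyl beside C4 was thought to buttress its neighbour and stop it from bending away freely, which added a little to the total. The top was pictured as strongly bowed, with a stretched central bond, rings bent out of plane and methyl groups rotated to present their hydrogens. The distant furopyridyl ether was set aside, and the forecaster committed to a single figure on those grounds.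

The calculation then follows the same motion across the saddle point to the second minimum. Energies are gas-phase electronic energy, counted from the first minimum. The passage about C8-C10 requires a climb of 35.6 kcal/mol to the saddle point. The barrier belongs to a single initial conformer. The end minus the start is 0.3 kcal/mol, too little to call one the lower. The potential mimics ωB97M-V with def2-TZVPD. The guess for the barrier, 22.0 kcal/mol, lay 13.6 kcal/mol too low.

The geometry comes next, read from the named atoms. The torsion C9-C8-C10-C4 is 167° at the top. C8-C10 stands at 1.50 Å at the top, against 1.49 Å at the outset and 1.48 Å at the finish. At the outset the angle C9-C8-C10 is 126°, at the top 121°, at the finish 125°. Where C9 passes C5, H7···H5 closes to 2.07 Å at the top, and where N2 passes C4, H3···H6 closes to 1.97 Å at the top. The twist of one ring against the other reads 16° at the top, against about 80° at the outset and about 75° at the finish. On the twist at the start the forecaster said 85°, which is about 5° too wide.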